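The step drawn as `[H]/N=[C:5](/[CH:8]=[N:6]\[H])[N:2](C)N>>C[N:2](N)[NH:6][CH:8]=[C:5]=N` makes one bond and cleaves another. N2-N6 forms. N2-C5 breaks. Sorted by what happens to the bonds, this step stands with steps that start from one molecule, from a public data set, recomputed alike, in which likewise a nitrogen-nitrogen bond forms, a carbon-nitrogen bond breaks, a carbon-carbon single bond becomes a double bond and a carbon-nitrogen double bond becomes a single bond. Of a structure only the changing bonds, and which of them have an atom in common, decide on membership; 9 non-hydrogen atoms is the largest member's size.

What does the reactant carry at the reacting atoms? It is one open-chain molecule with a backbone of two carbons, C5 and C8. C5 has three neighbours: C8, N2 and an imine nitrogen that bears one hydrogen and is doubly bonded to C5. C8 carries one hydrogen and is doubly bonded to N6, which also bears one hydrogen. N2 is a hydrazine nitrogen: besides C5, it bears a methyl group and an amino group.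

Which atom changes its partner? N2, with its methyl and amino groups, leaves C5 and binds N6. C5-C8 rises to a double bond, and C8-N6 drops to a single bond. At the saddle point, the reacting atoms N2, C5, C8 and N6 form a ring of four atoms.

What is new in the product? N6 now bears N2, and N2 stands in the middle of a chain of three nitrogens, between the amino group and N6. C5 now has two neighbours and two double bonds, one to C8 and one to the imine nitrogen, a ketenimine unit.

Electronic energies in the gas phase, barriers from the minimum at the reactant end of the path; both levels on geometries from B3LYP-D3(BJ)/def2-SVP. This step's barrier reads 83.1 kcal/mol at B3LYP/def2-SVP and 82.7 kcal/mol at B3LYP-D3(BJ)/def2-SVP, a move by -0.4 kcal/mol. Over 67 steps of the class, computed alike, that change has a median of -0.4 kcal/mol; its middle eight tenths run from -1.0 kcal/mol to 0.0 kcal/mol: this step lies inside that span. In the median the class hardly moves, by -0.4 kcal/mol: what matters is the allowance; take the barrier at B3LYP/def2-SVP of a next step computed alike and add the median of its class; the barrier at B3LYP-D3(BJ)/def2-SVP should lie within 0.6 kcal/mol of that: in the class itself that held for eight of ten or more of the steps. This step's own barriers, 83.1 kcal/mol at B3LYP/def2-SVP and 82.7 kcal/mol at B3LYP-D3(BJ)/def2-SVP, differ by 0.4 kcal/mol; adding the median gives 82.7 kcal/mol and leaves 0.0 kcal/mol: within the allowance. This step belongs to the 67 steps counted.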